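`CO[B:1](OC)[CH2:7]/[CH:2]=[CH:3]/c1ccncc1`

B1-C3 has to form and B1-C7 has to break in the step `CO[B:1](OC)[CH2:7]/[CH:2]=[CH:3]/c1ccncc1>>CO[B:1](OC)[C@H:3](c1ccncc1)[CH:2]=[CH2:7]`. As drawn, from left to right, this step is a 1,3-borotropic shift of an allylboron compound. The drawn structures show what stays and what moves. Boron atom B1 keeps its two methoxy groups on both sides of the arrow, and on both sides it holds exactly one carbon of the chain made up of C7, C2 and C3. In the reactant that carbon is the methylene C7; in the product it is C3, which carries the pyridine ring and one hydrogen on both sides. The middle atom C2 stays bonded to C7 and C3 and is bonded to B1 in neither drawing. The carbon-carbon double bond changes place as well: C7-C2 rises to a double bond and C2-C3 drops to a single bond. In the product C3 is a stereocentre, with B1, the ring, C2 and a hydrogen around it. The pyridine ring, with its six ring atoms and its nitrogen opposite the carbon that holds C3, is drawn alike on both sides.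

What the drawings leave open is the energy of this change and its course along the path. Barriers are counted from the minimum at the reactant end of the path; unless something else is named they are given in electronic energy, in the gas phase, at B3LYP-D3(BJ)/def2-SVP. Charges are IAO charges and bond orders are Wiberg bond orders in the IAO basis. Along the path the bonds change in one stage. The atom to watch on the climb is B1, with its bonds to C7 and C3. 26% into the stretch of the path in which the bonds change, the electronic energy at B3LYP-D3(BJ)/def2-SVP in the gas phase stands at 34.1 kcal/mol above the minimum at the reactant end of the path; B1-C3 is 2.15 Å long (bond order 0.23), B1-C7 is 1.77 Å long (0.66). Where along the path does the transition state lie? The transition state comes at 43% of the stretch of the path in which the bonds change. Judged by how far the bond changes have come, the transition state is central. What do the bonds at B1 look like at that transition state? 43% into the stretch of the path in which the bonds change, the electronic energy at B3LYP-D3(BJ)/def2-SVP in the gas phase stands at 42.3 kcal/mol above the minimum at the reactant end of the path; B1-C3 is 1.90 Å long (bond order 0.46), B1-C7 is 1.99 Å long (0.40). How high is the barrier for this step? The calculation gives a 42.3 kcal/mol barrier in electronic energy above the minimum at the reactant end of the path at B3LYP-D3(BJ)/def2-SVP in the gas phase. Beside it stands a 41.3 kcal/mol barrier in electronic energy above the minimum at the reactant end of the path at ωB97M-V/def2-TZVP//B3LYP-D3(BJ)/def2-SVP in the gas phase. Beyond the saddle point, C7 and C3 remain the atoms to look at, each in its bond to B1. 77% into the stretch of the path in which the bonds change, the electronic energy at B3LYP-D3(BJ)/def2-SVP in the gas phase stands at 29.2 kcal/mol above the minimum at the reactant end of the path; B1-C3 is 1.62 Å long (bond order 0.83), B1-C7 is 2.48 Å long (0.11). The point at 77% of that stretch is not the path's end: its energy stands 24.1 kcal/mol above the minimum at the product end of the path. The step comes with a 5.1 kcal/mol reaction energy in electronic energy between the minima at the two ends of the path at B3LYP-D3(BJ)/def2-SVP in the gas phase.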